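`c1cc([C@H:2]2[CH:1]=[CH:7][CH2:9][N:5]=[N:4]2)co1>>c1cc(/[CH:2]=[CH:1]/[CH:7]=[CH2:9])co1.[N:4]#[N:5]`

`CC(=O)[C@@H:2]1[CH:1]=[CH:7][CH2:9][N:5]=[N:4]1>>CC(=O)/[CH:2]=[CH:1]/[CH:7]=[CH2:9].[N:5]#[N:4]`

Read from left to right, both reactions drawn here are of one class: each is a retro-Diels-Alder loss of dinitrogen from a 3,6-dihydropyridazine to a diene.

The 3-furyl member and the acetyl member share one six-membered ring of four carbon atoms and two adjacent nitrogen atoms, with two double bonds in it. Going round the ring, the atoms are C2, C1, C7, C9, N5 and N4, and N4 is bonded to C2. C1-C7 is the carbon-carbon double bond, N5-N4 is the nitrogen-nitrogen double bond, and C9 is a methylene carbon. In both reactions C2-N4 and C9-N5 break, which frees the two nitrogen atoms from the carbon chain. C1-C7 drops to a single bond, C2-C1 rises to a double bond, C7-C9 rises to a double bond, and N5-N4 rises to a triple bond. The one group that is changed stands on C2, an atom that loses a bond to nitrogen. In the 3-furyl member this group is a five-membered furan ring, attached through a carbon that has no bond to the ring oxygen. In the acetyl member it is a methyl ketone unit, attached through its carbonyl carbon. The products are dinitrogen and an open-chain diene that carries the group on C2 at one end and has C9 as the methylene at the other.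

The level and the medium stay the same throughout: B3LYP-D3(BJ)/def2-SVP, in the gas phase; for either member a barrier is the height above the reactant at its lowest located minimum; a gap is called only where it is larger than 1.0 kcal/mol; the geometries come from B3LYP-D3(BJ)/def2-SVP for both kinds of energy, the harmonic frequencies from the same level; for the free energies every molecule counts as an ideal gas at 1 atm and 298.15 K.

The 3-furyl member's barrier stands at 5.8 kcal/mol and the acetyl member's at 6.6 kcal/mol in electronic energy: 0.8 kcal/mol apart, and so too close to call.

In free energy the calculation gives 3.9 kcal/mol for the 3-furyl member and 5.5 kcal/mol for the acetyl member: the 3-furyl member has the lower one, by 1.6 kcal/mol.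

Between electronic energy and free energy the two barriers move by -1.9 kcal/mol (the 3-furyl member) and -1.1 kcal/mol (the acetyl member); the gap, the acetyl member's barrier less the 3-furyl member's, goes from +0.8 kcal/mol to +1.6 kcal/mol: a move of 0.8 kcal/mol.

Among 315 counted pairs that 253 reactions of the class form, the same change of the kind of energy moves a barrier by 1.8 kcal/mol in the median and a pair's gap by 0.4 kcal/mol, sizes without sign; eight of ten gaps move by 0.7 kcal/mol or less; among the 144 pairs with a called gap in electronic energy the order is the same in free energy for 120, the other way round for none and too close to call for 24; the count holds this pair too.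

Turning to a further pair of the class, what the gap is in electronic energy serves as the estimate in free energy, and 0.7 kcal/mol is what eight of ten keep within; a single barrier is another matter: its median move, 1.8 kcal/mol, is at least twice the gap's, 0.4 kcal/mol; these numbers are on the change of the kind of energy alone, not on how true the harmonic treatment is.

With 0.8 kcal/mol, the move of this pair's gap lies beyond the 0.7 kcal/mol that eight of ten keep; the order of the two is too close to call in electronic energy and called in free energy, with the 3-furyl member the lower.

How often such an estimate holds was counted on some computed cases of the class; for further cases it may hold less often.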